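For the step `CC(C)CNS(=O)(=O)C[C@]12CC[C@H](C1(C)C)[C:3](=[CH2:6])C2=O.C[C:5](C)C>>CC(C)CNS(=O)(=O)C[C@]12CC[C@H](C1(C)C)[C:3]([CH2:6][C:5](C)(C)C)C2=O`, how far apart do C6 and C5 stand at the transition state, and how high is the barrier?

In kind, the step is an attack of a carbon radical at the methylene carbon of an alkene that bears a carbonyl group.

The answer begins with the drawn structures. One bond forms, C6-C5, between the methylene carbon of the substrate and the radical carbon of the tert-butyl radical. No bond breaks. C6-C3, a double bond in the substrate, becomes a single bond in the product. C5 carries three methyl groups, and C6 carries two hydrogens besides C3. C3 is a carbon of the bicyclic skeleton, with the ketone carbonyl carbon on one side and a ring CH on the other. The sulfonamide arm stands on the ring carbon beyond the carbonyl group. In the product, C3 carries the unpaired electron and is bonded to the new neopentyl-type chain through C6.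

Two questions about the geometry are open. What separates C6 from C5 at the saddle point, and how long is C6-C3 there?

The optimised saddle point has C6-C5 measuring 2.39 Å at the saddle point, beside C6-C3 measuring 1.35 Å in the transition state. For comparison, the reactant side has C6-C3 measuring 1.32 Å at the path's start. The product side has a C6-C5 length of 1.55 Å in the path's last minimum, together with C6-C3 measuring 1.48 Å at the path's end.

What remains is the energy: how high does the barrier lie, and where does the step finish?

The scale is gas-phase electronic energy, from the complex of both partners. The source of geometries and energies is the neural network potential OrbMol v2.

The calculation assigns this step a 3.6 kcal/mol barrier. Its balance is a -29.5 kcal/mol reaction energy, from the first minimum to the last. The barrier is counted from one conformer and arrangement of the partners, and a lower one may exist. The potential imitates ωB97M-V with def2-TZVPD.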